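`CC/[C:4](=[CH:2]/[CH:1]=[N:7]/C)[O:3][SiH:6](C)C>>CC[C:4](/[CH:2]=[CH:1]\[N:7](C)[SiH:6](C)C)=[O:3]` and `C/[N:7]=[CH:1]/[CH:2]=[C:4](/c1ccco1)[O:3][SiH:6](C)C>>C[N:7](/[CH:1]=[CH:2]\[C:4](c1ccco1)=[O:3])[SiH:6](C)C`.

The two reactions shown share their class: either one, taken from left to right as drawn, is a 1,5-shift of a silyl group from oxygen to nitrogen.

Same in both: the reacting chain O3, C4, C2, C1, N7, with a methyl group on N7 and a dimethylsilyl group whose silicon is Si6. On each left-hand side stands an imine at N7 and C1 whose other end is a silyl enol ether, with Si6 on O3. On each right-hand side stands a ketone at C4 whose other end is an enamine nitrogen, N7, carrying Si6. The right-hand side has the new bond N7-Si6, and O3-Si6 is lost. C4-O3 rises to a double bond, and so does C1-C2. C2-C4 drops to a single bond, and so does N7-C1. The one group changed is the group on C4: an ethyl group in the ethyl member, a 2-furyl group in the 2-furyl member. The 2-furyl group is a five-membered ring with one oxygen atom, attached through a carbon next to that oxygen. On both sides this group sits on C4 itself, an atom whose bonds change, with O3 and C2 one atom along. N7, C1 and Si6 are further off.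

The four numbers rest on the structures optimised in the gas phase; neither the kind of energy nor the level changes: each number is an electronic reaction energy at B3LYP-D3(BJ)/def2-SVP; one definition serves both members: right-hand side less left-hand side, taken between the reactant and the product, each at its lowest located minimum; reaction energies are ranked with their signs, the more negative being the lower, and not ranked at 1.0 kcal/mol or less apart.

For the reaction energy in the gas phase the calculation returns -1.5 kcal/mol for the ethyl member and 0.7 kcal/mol for the 2-furyl member: the ethyl member is lower in reaction energy by 2.2 kcal/mol.

The ethyl member has a reaction energy of -2.8 kcal/mol in a conductor-like polarizable continuum model of acetonitrile, the 2-furyl member one of -1.7 kcal/mol: a difference of 1.1 kcal/mol, and the ethyl member lies lower.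

Subtracting the ethyl member's reaction energy from the 2-furyl member's gives the energy of a formal exchange: the 2-furyl member's reaction forwards, the ethyl member's backwards.

The ethyl member's reaction energy shifts by -1.3 kcal/mol between the gas phase and the conductor-like model of acetonitrile; the 2-furyl member's shifts by -2.4 kcal/mol: the difference goes from +2.2 kcal/mol to +1.1 kcal/mol, a change of 1.1 kcal/mol.

For this class the count runs over 32 pairs, which draw on 35 reactions: 0.7 kcal/mol is the median size of a difference's change, 1.1 kcal/mol that of a reaction energy's shift; in eight pairs out of ten the change is 1.5 kcal/mol or less; a lower member can be named in the gas phase in 20 pairs: in the conductor-like model of acetonitrile the same member is lower in 17, the other in none, and the call is too close in 3; this pair is part of that count.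

If a further pair from the class is to be judged, take the difference as it stands in the gas phase and use that value in the conductor-like model of acetonitrile: eight pairs out of ten stay within 1.5 kcal/mol; the lower member stays the lower in 17 of 20 pairs that can be ranked; one reaction energy alone shifts by 1.1 kcal/mol in the median, more than the 0.7 kcal/mol of a difference but short of double; what is measured is the change of medium, not the error of the continuum model.

The rule, applied to this pair, misses by 1.1 kcal/mol, within the 1.5 kcal/mol allowed; the ranking is the same both times: the ethyl member lies lower in the gas phase and in the conductor-like model of acetonitrile.

How often such an estimate holds was counted on some computed cases of the class; for further cases it may hold less often.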